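`CC(=O)c1ccc(/[N:5]=[CH:2]/[CH:9]=[C:8](/C)[CH3:7])cc1>>CC(=O)c1ccc([NH:5]/[CH:2]=[CH:9]\[C:8](C)=[CH2:7])cc1`

`COc1ccc(/[N:5]=[CH:2]/[CH:9]=[C:8](/C)[CH3:7])cc1>>COc1ccc([NH:5]/[CH:2]=[CH:9]\[C:8](C)=[CH2:7])cc1`

As drawn, from left to right, either reaction is a [1,5] sigmatropic shift of hydrogen from a methyl group, cis to the imine carbon and facing the lone pair of nitrogen, to the nitrogen of a 1-azadiene, giving a dienamine.

Both reactions share one reacting skeleton, the five-atom chain N5, C2, C9, C8, C7. In each reactant N5 is double-bonded to C2, C2 is single-bonded to C9, and C9 is double-bonded to C8. C8 carries two methyl groups; C7 is the carbon of one of them, and H7 is one of its three hydrogens. N5 also bears a benzene ring, and C2 and C9 each hold one hydrogen. In both reactions the H7-N5 bond forms and the H7-C7 bond breaks. Along the chain, C7-C8 rises to a double bond and C9-C2 rises to a double bond; C8-C9 drops to a single bond and C2-N5 drops to a single bond. The one group that is changed is the aryl group on N5, an atom that gains a bond in the shift. The difference stands on the ring carbon para to the one bonded to N5, further off from the reacting atoms. The 4-acetylphenyl member has an acetyl group there, the 4-methoxyphenyl member a methoxy group. The products are the dienamines of these two aryl groups: N5 holds the former H7 and the ring, C7 is a methylene end on C8, and the second methyl group stays on C8.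

Two barriers that lie 1.0 kcal/mol or less apart count as too close to call; all barriers here come from one level, B3LYP-D3(BJ)/def2-SVP, in the gas phase; the geometries come from B3LYP-D3(BJ)/def2-SVP for both kinds of energy, the harmonic frequencies from the same level; for either member a barrier is the height above the reactant at its lowest located minimum; zero-point-corrected means that the zero-point energy of the harmonic vibrations is added to the electronic energy. In electronic energy the barrier is 24.7 kcal/mol for the 4-acetylphenyl member and 25.8 kcal/mol for the 4-methoxyphenyl member; the 4-acetylphenyl member's is the lower by 1.1 kcal/mol. In the zero-point-corrected energy one finds a barrier of 21.9 kcal/mol for the 4-acetylphenyl member and of 23.0 kcal/mol for the 4-methoxyphenyl member; the gap is 1.1 kcal/mol, and the lower barrier is the 4-acetylphenyl member's. The change from electronic energy to the zero-point-corrected energy moves the 4-acetylphenyl member's barrier by -2.8 kcal/mol and the 4-methoxyphenyl member's by -2.8 kcal/mol; the gap, the 4-methoxyphenyl member's barrier less the 4-acetylphenyl member's, stays at +1.1 kcal/mol: unchanged to the tenth. With 59 pairs of 47 reactions of this class counted, a single barrier moves by a median of 2.8 kcal/mol, the gap of a pair by a median of 0.1 kcal/mol, signs left aside; eight of ten gaps stay within 0.2 kcal/mol; where the gap is called in electronic energy, in 44 pairs, the order holds in the zero-point-corrected energy in 43, turns in none and is too close to call in 1; this pair is among those counted. With a further pair of the class in view, the gap in electronic energy carries over to the zero-point-corrected energy as it is, within 0.2 kcal/mol in eight cases of ten; against a gap's 0.1 kcal/mol, a barrier's own median move is 2.8 kcal/mol: twice as much or more; these numbers leave aside how near the harmonic treatment comes to the truth. With 0.0 kcal/mol, the move of this pair's gap lies within the allowance of 0.2 kcal/mol; the order of the two holds, with the 4-acetylphenyl member the lower in electronic energy as in the zero-point-corrected energy.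

How often such an estimate holds was counted on some computed cases of the class; for further cases it may hold less often.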